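A: Look at `o1c(nc(c1C)Cc1oc2c(c[c:6](cc2)[CH:2]OCC)c1)-c1ccccc1.C([CH:8]=[CH2:4])(=O)OC>>O=C(OC)[CH:8][CH2:4][C@H:2](OCC)[c:6]1ccc2oc(cc2c1)Cc1nc(-c2ccccc2)oc1C`. The forecaster thought first of the radical on C2 and expected delocalisation through C6 into the fused ring to stabilise it.

B: What should that do to the barrier?

A: The forecaster reasoned that part of this stability would be lost at the saddle point. It concluded that the step should be less exothermic than for a simple alkyl radical, and it expected a correspondingly higher barrier.

B: Would anything pull the other way?

A: The forecaster argued that the lone pair on the ethoxy oxygen would make the radical distinctly nucleophilic. It expected partial charge transfer toward the ester group to lower the barrier somewhat.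

B: And the two partners before they react?

A: The forecaster pictured the large flat aromatic system binding the methyl acrylate. That binding should be largely lost at the saddle point, and it thought this would add to the apparent barrier. It reasoned that a barrier from the separated partners plus the lost binding would give its figure.

B: How far should the forming bond have come at the saddle point?

A: The forecaster judged that a stabilised radical and a moderately exothermic step should give a transition state somewhat later than for reactive alkyl radicals. It expected that transition state to be clearly early in bond formation even so.

B: Now the drawn step itself.

A: The step is an attack of a carbon radical on an alkene with an acceptor group.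

B: What does the drawing show?

A: C2-C4 forms, and in the product the radical sits on C8.

B: Which numbers do we have?

A: The scale is gas-phase electronic energy, from the two partners' complex. The neural network potential OrbMol v2 yielded both energies and geometries.

B: How high is the step?

A: The calculation gives an 11.2 kcal/mol barrier. The blind forecast of 12.0 kcal/mol for the barrier lies 0.8 kcal/mol over the calculated value. The barrier is counted from one conformer and arrangement of the partners, and a lower one may exist.

B: And the energy of the step as a whole?

A: Next comes a -9.1 kcal/mol reaction energy, between the two end minima.

B: Now the bonds. C4-C8 is the double bond of the methyl acrylate, and C2-C6 joins C2 to the ring.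

A: For the alkene carbons the optimised structures have C4-C8 at 1.32 Å at the start of the path, C4-C8 at 1.37 Å at the transition state and C4-C8 at 1.48 Å in the path's last minimum. At the ring, the computed values are C2-C6 at 1.41 Å at the reactant end, C2-C6 at 1.45 Å at the transition state and C2-C6 at 1.51 Å at the product end.

B: And the forming bond?

A: It comes in at C2-C4 at 1.56 Å at the end of the path and C2-C4 at 2.17 Å in the transition state. The guess of 2.25 Å for C2-C4 is 0.08 Å longer than the calculated value. The potential imitates ωB97M-V with def2-TZVPD.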